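The ethyl member: `CC[C:7]1=[CH:8][CH2:6][N:1]=[N:5][C@H:9]1c1ccccc1>>CC/[C:7]([CH:8]=[CH2:6])=[CH:9]\c1ccccc1.[N:1]#[N:5]`

The fluoro member: `F[C:7]1=[CH:8][CH2:6][N:1]=[N:5][C@H:9]1c1ccccc1>>F/[C:7]([CH:8]=[CH2:6])=[CH:9]\c1ccccc1.[N:1]#[N:5]`

Each of the two reactions drawn here, read from left to right, is a retro-Diels-Alder loss of dinitrogen from a 3,6-dihydropyridazine to a diene.

One thing separates these two structures: the ethyl member has an ethyl group on C7, and the fluoro member has a fluorine atom there. The rest of the drawing is the same. Each starting material is a six-membered ring of four carbons and an azo link, read in order as C7, C8, C6, N1, N5 and C9. C7 and C8 share a carbon-carbon double bond, N1 and N5 share a nitrogen-nitrogen double bond, C6 is a methylene, and C9 carries a phenyl group and one hydrogen.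

In both reactions two bonds break, C6-N1 and C9-N5, and the ring opens. No new bond joins atoms that were apart. C6-C8 rises to a double bond, C7-C9 rises to a double bond, and C8-C7 drops to a single bond. N1 and N5 leave as dinitrogen, with a triple bond between them.

The changed group stays on C7. No bond to C7 breaks, and C7 stands next to C9, whose bond to N5 breaks. The other product is a diene running C6, C8, C7, C9, with a methylene end at C6, the phenyl group on C9 and the ethyl group or fluorine atom on C7.

The level B3LYP-D3(BJ)/def2-SVP and the gas phase apply to every barrier here; both kinds of energy rest on the geometries computed at B3LYP-D3(BJ)/def2-SVP, and the harmonic frequencies are computed there too; for either member a barrier is the height above the reactant at its lowest located minimum; at 1.0 kcal/mol or less a gap counts as too close to call; 298.15 K and 1 atm, ideal gas, are the conditions of the free energies.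

For the ethyl member the barrier in electronic energy is 9.2 kcal/mol, for the fluoro member it is 6.7 kcal/mol, a gap of 2.5 kcal/mol with the fluoro member as the lower.

In free energy the calculation gives 7.0 kcal/mol for the ethyl member and 5.1 kcal/mol for the fluoro member; the gap is 1.9 kcal/mol, and the lower barrier is the fluoro member's.

The ethyl member's barrier moves by -2.2 kcal/mol from electronic energy to free energy, the fluoro member's by -1.6 kcal/mol; the fluoro member's barrier less the ethyl member's makes a gap of -2.5 kcal/mol before the change and of -1.9 kcal/mol after, a move of 0.6 kcal/mol.

With 315 pairs of 253 reactions of this class counted, the same change of the kind of energy moves a barrier by 1.8 kcal/mol in the median and a pair's gap by 0.4 kcal/mol, sizes without sign; eight of ten gaps move by 0.7 kcal/mol or less; counted over the 144 pairs whose gap is called in electronic energy: the same order in free energy in 120, the other order in none, too close to call in 24; the count takes in this pair too.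

Where a further pair of the class comes in, the estimate of the gap in free energy is the gap in electronic energy, to within 0.7 kcal/mol in eight cases of ten; a single barrier is another matter: its median move, 1.8 kcal/mol, is at least twice the gap's, 0.4 kcal/mol; these numbers leave aside how near the harmonic treatment comes to the truth.

For this pair the gap's move is 0.6 kcal/mol: within the 0.7 kcal/mol that covers eight cases of ten; the order of the two holds, with the fluoro member the lower in electronic energy as in free energy.

How often such an estimate holds was counted on some computed cases of the class; for further cases it may hold less often.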